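`CC(C)(c1ccc(Cl)cc1)[S@H+:2][SiH2-:4]`

Look at the sulfur first. S2 carries a tertiary carbon with two methyl groups and a para-chlorophenyl ring, and it also holds the hydrogen H2 and the silicon Si4. The formal plus charge sits on S2. Si4 has two hydrogens of its own and the formal minus charge. The two charges stand on neighbouring atoms, and the one hydrogen that moves starts on the positive one. The step as drawn is `CC(C)(c1ccc(Cl)cc1)[S@H+:2][SiH2-:4]>>CC(C)(c1ccc(Cl)cc1)[S:2][SiH3:4]`.

The step drawn here, read from left to right, is a shift of a hydrogen from sulfur to silicon in the Lewis adduct of a silylene with a single thiol molecule, the second half of the insertion into the S-H bond, computed in the gas phase.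

On the right-hand side both formal charges are gone, Si4 carries three hydrogens, and S2 keeps its carbon and its silicon. Reading the two sides against each other, the Si4-H2 bond forms and the S2-H2 bond breaks in the same step. The ring, the methyl groups and the chlorine stay as drawn on both sides.

Anyone planning around this step has some plain questions. How high is the barrier for moving H2 across? Does that number stay put when the same structures go to another method? And how far down does the product lie once H2 has arrived?

For the energies that come next, energies are given in electronic energy at ωB97M-V/def2-TZVP//B3LYP-D3(BJ)/def2-SVP in the gas phase and a barrier is counted from the reactant at its lowest located minimum, unless something else is named. In the calculation, the hydrogen shift has a barrier of 20.6 kcal/mol above the reactant at its lowest located minimum, in electronic energy at ωB97M-V/def2-TZVP//B3LYP-D3(BJ)/def2-SVP in the gas phase.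

That is one number for one saddle point. The geometries can stay as they are while the energy is worked out again by other methods. For this saddle point, the barrier in electronic energy above the reactant at its lowest located minimum in the gas phase, always with the saddle point and the minima on both sides as optimised at B3LYP-D3(BJ)/def2-SVP, comes to 17.7 kcal/mol at B3LYP-D3(BJ)/def2-SVP, 20.5 kcal/mol at B3LYP/6-31G(d), 19.0 kcal/mol at ωB97X-D/6-311+G(d,p), 20.1 kcal/mol at ωB97X-D/def2-TZVP and 20.6 kcal/mol at ωB97M-V/def2-TZVP.

Each of these figures can also be set against the method that produced the geometries. Start with the oldest-style entry in the row: with B3LYP-D3(BJ)/def2-SVP as the reference, B3LYP/6-31G(d)//B3LYP-D3(BJ)/def2-SVP gives a barrier, counted from the reactant at its lowest located minimum, that is 2.8 kcal/mol higher, in electronic energy in the gas phase. Next, with B3LYP-D3(BJ)/def2-SVP as the reference, ωB97X-D/6-311+G(d,p)//B3LYP-D3(BJ)/def2-SVP gives a barrier, counted from the reactant at its lowest located minimum, that is 1.3 kcal/mol higher, in electronic energy in the gas phase. Then, with B3LYP-D3(BJ)/def2-SVP as the reference, ωB97X-D/def2-TZVP//B3LYP-D3(BJ)/def2-SVP gives a barrier, counted from the reactant at its lowest located minimum, that is 2.4 kcal/mol higher, in electronic energy in the gas phase.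

That leaves the far end of the step, with the former H2 on Si4 and the charges gone from the drawing. The calculation gives a -44.0 kcal/mol reaction energy between the minima at the two ends of the path, in electronic energy at B3LYP-D3(BJ)/def2-SVP in the gas phase. The path shows a -46.0 kcal/mol reaction energy between the minima at the two ends of the path, in electronic energy at ωB97M-V/def2-TZVP//B3LYP-D3(BJ)/def2-SVP in the gas phase.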